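Which bonds have to be made and broken in `C[c:3]1[n:8][cH:7][cH:6][n:11][n:1]1.CCC[CH:2]=[CH2:9]>>CCC[C@H:2]1[C@H:6]2[CH:7]=[N:8][C@:3](C)([N:1]=[N:11]2)[CH2:9]1`? As drawn, from left to right, this step is a Diels-Alder reaction of an azine with an alkene.

Two bonds form, C3-C9 and C6-C2. Every other bond that changes joins atoms that stay joined, and only its order differs between the two sides.

What do the two molecules bring to these bonds? The azine is a triazine, a six-membered ring of three nitrogen atoms and three carbon atoms. N1 and N11 are neighbours, while N8 stands between C3 and C7. C3 bears a methyl group, and C6 and C7 each bear a hydrogen. The alkene is a pentene with its double bond at the end of the chain: C9 is a methylene end, and C2 bears one hydrogen and a propyl group.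

Which atoms meet? C3 and C6 stand opposite each other across the ring. The methylene end C9 joins C3, the ring carbon with the methyl group, and C2, with its propyl group, joins C6, the ring carbon with a hydrogen.

What becomes of the ring bonds? All six are drawn alike in the azine, and all six change. C3-N1, C3-N8, N11-C6 and C7-C6 drop to single bonds. N1-N11 and N8-C7 rise to double bonds. C9-C2, the double bond of the alkene, drops to a single bond.

What is new in the product? It is a bicycle with C3 and C6 as bridgeheads, linked by three bridges of two atoms each: N1-N11, N8-C7 and C9-C2.

Both barriers are electronic energies in the gas phase, counted from the separated molecules, on geometries from B3LYP-D3(BJ)/def2-SVP. At B3LYP/def2-SVP this step's barrier is 26.5 kcal/mol, at B3LYP-D3(BJ)/def2-SVP 16.3 kcal/mol: a move by -10.2 kcal/mol. Among the 221 steps of its class computed alike the median move is -10.9 kcal/mol; between -12.2 kcal/mol and -9.5 kcal/mol lie eight of ten: this step lies inside that span. In eight of ten or more of these steps the class's median, added to the barrier at B3LYP/def2-SVP, gave the barrier at B3LYP-D3(BJ)/def2-SVP to within 1.4 kcal/mol: on a next step of the class computed alike allow for that much. On this step itself 26.5 kcal/mol with the median added gives 15.6 kcal/mol, 0.7 kcal/mol from the 16.3 kcal/mol at B3LYP-D3(BJ)/def2-SVP: within that allowance.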